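In `COC(=O)[c:8]1nc[cH:4][n:6][n:2]1.CO[C:7]#[CH:9]>>COC(=O)[c:8]1nc[cH:4][cH:9][c:7]1OC.[N:6]#[N:2]`, C8-C7 forms and C4-C9 forms, while C8-N2 breaks and N6-C4 breaks. The starting ring has six atoms, three of them nitrogen. The ester group stands on C8. In that ring C8 carries N2, C4 carries N6, and N2 is bonded to N6, so this pair leaves as dinitrogen. The partner is an alkyne with a methoxy group on C7 and a hydrogen on C9. The product ring again has six atoms, one of them nitrogen, and its methoxy group stands on the carbon next to the one with the ester group.

What kind of step carries these changes, and does the path stop anywhere between its two ends?

The step drawn here, read from left to right, is a Diels-Alder reaction of a triazine or pyridazine with an alkyne in which dinitrogen leaves in the same kinetic step. From the saddle point the path followed at this level leads down to the aromatic ring and dinitrogen and passes the bicyclic adduct's geometry without stopping at a minimum.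

How high is the saddle point that the two molecules have to pass?

What follows is electronic energy at ωB97M-V/def2-TZVP on geometries from B3LYP-D3(BJ)/def2-SVP in the gas phase, with each barrier counted from the separated molecules, wherever nothing else is named. For this step the calculation finds a barrier that comes to 21.4 kcal/mol in electronic energy above the separated molecules at ωB97M-V/def2-TZVP//B3LYP-D3(BJ)/def2-SVP in the gas phase.

What does the same saddle point give at the other levels?

With the saddle point and the minima on both sides kept as optimised at B3LYP-D3(BJ)/def2-SVP, the barrier in electronic energy above the separated molecules in the gas phase comes to 14.9 kcal/mol at B3LYP-D3(BJ)/def2-SVP, 19.0 kcal/mol at B3LYP-D3(BJ)/def2-TZVP, 17.5 kcal/mol at M06-2X/6-31G(d), 15.9 kcal/mol at PBE0-D3(BJ)/def2-TZVP and 21.4 kcal/mol at ωB97M-V/def2-TZVP.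

How far does each of these stand from the number at the level of the geometry itself?

Set against B3LYP-D3(BJ)/def2-SVP, B3LYP-D3(BJ)/def2-TZVP//B3LYP-D3(BJ)/def2-SVP raises the barrier, counted from the separated molecules, by 4.1 kcal/mol; both barriers are in electronic energy in the gas phase. Next, set against B3LYP-D3(BJ)/def2-SVP, M06-2X/6-31G(d)//B3LYP-D3(BJ)/def2-SVP raises the barrier, counted from the separated molecules, by 2.6 kcal/mol; both barriers are in electronic energy in the gas phase. Last among these, set against B3LYP-D3(BJ)/def2-SVP, PBE0-D3(BJ)/def2-TZVP//B3LYP-D3(BJ)/def2-SVP moves the barrier, counted from the separated molecules, by 1.0 kcal/mol: the two values count as about the same; both barriers are in electronic energy in the gas phase.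

What does a continuum solvent do to the barrier at the level of the geometry?

Two solvents stand in the calculation, each in two continuum models. For the first solvent, at B3LYP-D3(BJ)/def2-SVP, in electronic energy, a conductor-like polarizable continuum model of acetonitrile in place of the gas phase raises the barrier, counted from the separated molecules, by 1.4 kcal/mol. In its second model, at B3LYP-D3(BJ)/def2-SVP, in electronic energy, the SMD (solvation model based on density) continuum model of acetonitrile in place of the gas phase raises the barrier, counted from the separated molecules, by 1.6 kcal/mol. For the other solvent, at B3LYP-D3(BJ)/def2-SVP, in electronic energy, a conductor-like polarizable continuum model of toluene in place of the gas phase moves the barrier, counted from the separated molecules, by 1.0 kcal/mol: the two values count as about the same. In its second model, at B3LYP-D3(BJ)/def2-SVP, in electronic energy, the SMD (solvation model based on density) continuum model of toluene in place of the gas phase raises the barrier, counted from the separated molecules, by 1.6 kcal/mol.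

Where does the step lead, once the new ring stands and dinitrogen has gone?

The step has a reaction energy of -105.2 kcal/mol in electronic energy between the minima at the two ends of the path at ωB97M-V/def2-TZVP//B3LYP-D3(BJ)/def2-SVP in the gas phase. It has a reaction energy of -101.7 kcal/mol in electronic energy between the minima at the two ends of the path at B3LYP-D3(BJ)/def2-SVP in the gas phase.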